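The acetoxy member is `C/[N+:7]([CH2-:6])=[CH:8]/C.CC(=O)O[CH:5]=[CH2:2]>>CC(=O)O[C@H:5]1[CH2:6][N:7](C)[C@H:8](C)[CH2:2]1`, and the methyl member is `C/[N+:7]([CH2-:6])=[CH:8]/C.C[CH:5]=[CH2:2]>>C[N:7]1[CH2:6][C@H:5](C)[CH2:2][C@H:8]1C`.

The two reactions shown share their class: either one, taken from left to right as drawn, is a 1,3-dipolar cycloaddition of an azomethine ylide to an alkene.

One group on the alkene carbon C5 separates the two: the acetoxy member carries an acetoxy group there, bound through its ester oxygen, and the methyl member carries a methyl group. On the left-hand side of each stand two molecules. One is the azomethine ylide, the same in both members: a methylene end C6 with the formal minus charge, N7 with the formal plus charge and a methyl group, and C8, which bears a second methyl group and is double-bonded to N7. The other is the alkene, with C5 double-bonded to the methylene end C2. On the right-hand side stands one neutral molecule, a saturated five-membered ring of N7, C6, C5, C2 and C8. Two new bonds appear there: C8-C2 forms, and C6-C5 forms. No bond is lost outright. C8-N7 drops to a single bond, and C2-C5 drops to a single bond. The changed group sits directly on C5, an atom whose bonds change: on the left-hand side C5 is an alkene carbon, and on the right-hand side it is the ring carbon between C6 and C2.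

The reaction energies compared are electronic ones, from the single level B3LYP-D3(BJ)/def2-SVP; reaction energies are ranked with their signs, the more negative being the lower, and not ranked at 1.0 kcal/mol or less apart; either member's reaction energy is a difference between the separate, relaxed molecules of the two sides: right-hand side less left-hand side; in the solvent model no structure is relaxed again: reactants and products stand as optimised in the gas phase.

Taken in the gas phase, the reaction energy is -68.0 kcal/mol in the acetoxy member's case and -66.6 kcal/mol in the methyl member's: the acetoxy member is lower in reaction energy by 1.4 kcal/mol.

The acetoxy member's reaction energy in a conductor-like polarizable continuum model of toluene amounts to -66.9 kcal/mol, the methyl member's to -65.2 kcal/mol, so that the acetoxy member lies 1.7 kcal/mol lower.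

On paper, the methyl member's reaction forwards and the acetoxy member's backwards add up to an exchange, whose energy is the methyl member's reaction energy less the acetoxy member's.

The step from the gas phase to the conductor-like model of toluene changes the reaction energy of the acetoxy member by +1.1 kcal/mol and that of the methyl member by +1.4 kcal/mol; the difference reads +1.4 kcal/mol in the gas phase and +1.7 kcal/mol in the conductor-like model of toluene and so changes by 0.3 kcal/mol.

In this class, where 603 pairs of 487 reactions are counted, this change of medium shifts a reaction energy by 2.0 kcal/mol and the difference within a pair by 0.3 kcal/mol, median sizes; in eight pairs out of ten the difference changes by at most 0.6 kcal/mol; 488 pairs can be ranked in the gas phase, and in the conductor-like model of toluene the ranking is unchanged in 475, reversed in none and lost, as too close, in 13; this pair was itself counted for the class.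

For a pair of the class that was not counted, estimate the difference in the conductor-like model of toluene by the one in the gas phase; eight times out of ten the two lie within 0.6 kcal/mol; in 475 of the 488 ranked pairs the lower member stays the same; for a single reaction energy the median shift is 2.0 kcal/mol: at least twice a difference's 0.3 kcal/mol; what is measured is the change of medium, not the error of the continuum model.

For this pair the rule is off by 0.3 kcal/mol, a miss within the 0.6 kcal/mol that covers eight pairs in ten; and the acetoxy member keeps the lower reaction energy from the gas phase to the conductor-like model of toluene.

How often such an estimate holds was counted on some computed cases of the class; for further cases it may hold less often.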